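`CO[C@@H:8]([CH2:2][CH:1]=[CH2:7])[CH:3]=[CH2:5]>>CO/[CH:8]=[CH:3]/[CH2:5][CH2:7][CH:1]=[CH2:2]`

`CC(C)[C@@H:8]([CH2:2][CH:1]=[CH2:7])[CH:3]=[CH2:5]>>CC(C)/[CH:8]=[CH:3]/[CH2:5][CH2:7][CH:1]=[CH2:2]`

Taken from left to right as drawn, the one reaction is a Cope rearrangement and so is the other.

The single change between the two structures is the group on C8: a methoxy group, bound through its oxygen, in the methoxy member, and an isopropyl group, bound through its central carbon, in the isopropyl member. On the left-hand side of each reaction stands an open-chain molecule in which C8 carries that group and two carbon arms: C3, doubly bonded to C5, and C2, joined to C1, which is doubly bonded to C7. On the right-hand side stands an open chain running from the group through C8, C3, C5, C7 and C1 to C2. C7-C5 is a new bond, and C2-C8 is lost. C1-C2 rises to a double bond, as does C8-C3; C7-C1 drops to a single bond, as does C3-C5. On each side the group sits directly on C8, an atom whose bonds change.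

The structures of reactants and products were optimised once, at B3LYP-D3(BJ)/def2-SVP, and both levels use them; both reaction energies are defined alike: the difference between the reactant and the product, each at its lowest located minimum, with the left-hand side subtracted; the reaction energies compared are electronic ones, for the gas phase; two reaction energies within 1.0 kcal/mol of each other are too close to call; otherwise the more negative one is named as the lower. For the reaction energy at M06-2X/def2-TZVP the calculation returns -3.5 kcal/mol for the methoxy member and -1.8 kcal/mol for the isopropyl member; the methoxy member's reaction energy is the lower of the two, by 1.7 kcal/mol. The reaction energies at ωB97M-V/def2-TZVP are -2.8 kcal/mol (the methoxy member) and -1.9 kcal/mol (the isopropyl member); the two differ by 0.9 kcal/mol: too close to call. Run the isopropyl member's reaction forwards and the methoxy member's backwards, on paper: the energy of that exchange is the isopropyl member's reaction energy less the methoxy member's. From M06-2X/def2-TZVP to ωB97M-V/def2-TZVP, +0.7 kcal/mol is the shift of the methoxy member's reaction energy and -0.1 kcal/mol that of the isopropyl member's; the difference was +1.7 kcal/mol and becomes +0.9 kcal/mol: a change of 0.8 kcal/mol. In this class, where 247 pairs of 191 reactions are counted, this change of level shifts a reaction energy by 0.4 kcal/mol and the difference within a pair by 0.4 kcal/mol, median sizes; in eight pairs out of ten the difference changes by at most 0.7 kcal/mol; of 178 pairs with a lower member at M06-2X/def2-TZVP, that member is still the lower at ωB97M-V/def2-TZVP in 159, the other one in none, and the call is too close in 19; this pair is part of that count. For a pair of the class that was not counted, the difference at M06-2X/def2-TZVP is kept as the estimate at ωB97M-V/def2-TZVP, with 0.7 kcal/mol either way covering eight cases out of ten; in 159 of the 178 ranked pairs the lower member stays the same; here the difference is no steadier than a single reaction energy, whose median shift is 0.4 kcal/mol against 0.4 kcal/mol; the 0.7 kcal/mol reflects how the differences scatter, not how accurate either level is. This pair: a change of 0.8 kcal/mol in the difference, outside the 0.7 kcal/mol that covers eight pairs in ten; at M06-2X/def2-TZVP the lower reaction energy belongs to the methoxy member; at ωB97M-V/def2-TZVP the call is too close.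

How often such an estimate holds was counted on some computed cases of the class; for further cases it may hold less often.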